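In `C[C@@:8]1([C:4](=O)c2ccccc2)[CH:3]=[CH:9][CH:5]=[CH:2]1>>C[C:8]1=[CH:2][CH:5]=[CH:9][C@H:3]1[C:4](=O)c1ccccc1`, ring carbon C8 carries a methyl group and a benzoyl group, and C4 is the carbonyl carbon of that benzoyl group. The ring has five carbons. C8 is bonded to C3 and C2, each of which bears one hydrogen, and C9 and C5 complete the ring. As drawn on the left, C3-C9 and C5-C2 are double bonds and C9-C5 is single. On the right, C3 carries the benzoyl group and a hydrogen, while C8 keeps its methyl group. The bond C4-C8 breaks and the bond C4-C3 forms in the same step. C8-C2 and C9-C5 rise to double bonds, and C3-C9 and C5-C2 drop to single bonds.

As drawn, from left to right, this step is a [1,5]-sigmatropic shift of an acyl group around a cyclopentadiene ring.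

From the structures alone, the forecaster pictured C4 held between C3 and C8 in a tight three-centre arrangement. The forecaster reasoned that the electrophilic carbonyl carbon should accept electron density from the ring in that arrangement. It expected the carbonyl oxygen and the phenyl ring to delocalise whatever charge develops on C4. The transition state should therefore be stabilised beyond what a plain alkyl group would allow, and the barrier should stay below that of an alkyl group. The forecaster reasoned that the symmetric bridge would allow no intermediate. The path should then run in a single stage, with both bond changes occurring together. The forecaster expected the transition state to lie centrally along the path.

For the calculation, the level is B3LYP-D3(BJ)/def2-SVP in the gas phase and the energies are given in electronic energy, unless something else is named; a barrier is counted from the minimum at the reactant end of the path. The bond orders are of Wiberg's kind, in the IAO basis.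

The atom to watch is C4, with its bonds to C8 and C3: 3% into the stretch of the path in which the bonds change, the electronic energy at B3LYP-D3(BJ)/def2-SVP in the gas phase stands at 5.2 kcal/mol above the minimum at the reactant end of the path; C4-C3 is 2.32 Å long (bond order 0.06), C4-C8 is 1.57 Å long (0.87).

Where does the transition state lie? The transition state lies at 50% of the stretch of the path in which the bonds change. The blind forecast that the transition state would be central holds: the two forming and breaking bonds have made 49% of their change in bond order at the transition state, on average: by that measure (under 40% early, over 60% late) it is central; where it lies on the way, in per cent of the stretch, is another measure.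

C4-C3 reaches half of its change at 52% of the stretch of the path in which the bonds change, and C4-C8 reaches half of its change at 49% of that stretch. Concerning the sequence of the two bonds, the blind forecast that the two bonds would change together along the path is left without a verdict here.

The height of the saddle point comes out as a barrier of 22.1 kcal/mol in electronic energy above the minimum at the reactant end of the path at ωB97M-V/def2-TZVP//B3LYP-D3(BJ)/def2-SVP in the gas phase. Alongside it stands a barrier of 20.6 kcal/mol in electronic energy above the minimum at the reactant end of the path at B3LYP-D3(BJ)/def2-SVP in the gas phase. The blind forecast of 16.0 kcal/mol for the barrier in electronic energy above the minimum at the reactant end of the path at B3LYP-D3(BJ)/def2-SVP in the gas phase came out 4.6 kcal/mol too low. On the form of the profile, the blind forecast that the path would run in one stage holds: the path has a single stage.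

Then attention returns to C4-C3 and C4-C8: 74% into the stretch of the path in which the bonds change, the electronic energy at B3LYP-D3(BJ)/def2-SVP in the gas phase stands at 8.7 kcal/mol above the minimum at the reactant end of the path; C4-C3 is 1.60 Å long (bond order 0.85), C4-C8 is 2.19 Å long (0.10).

The point at 74% of that stretch is not the path's end: its energy stands 13.7 kcal/mol above the minimum at the product end of the path. The calculation gives a -5.0 kcal/mol reaction energy in electronic energy between the minima at the two ends of the path at B3LYP-D3(BJ)/def2-SVP in the gas phase.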